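Look at the drawing with me and ask which groups sit on the reacting atoms: `C[C:3](N)=[O:2].C[C:5]1([NH2:1])C[CH2:4]1>>[H]/[N:1]=[C:5](/C)C[CH2:4][C:3](C)(N)[OH:2]`. What changes in this step is this: a carbon-carbon bond forms, a hydrogen-oxygen bond forms, a carbon-carbon bond breaks, a hydrogen-nitrogen bond breaks, a carbon-nitrogen single bond becomes a double bond and a carbon-oxygen double bond becomes a single bond; the class of this step holds steps that start from two molecules, taken from a public data set and computed anew, that share one pattern of such changes with it. For the class it counts which bonds change and which of them share an atom, nothing else in the molecules; no member has more than 10 non-hydrogen atoms.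

What are the two molecules? One is acetamide: C3 carries a methyl group and an amino group and is doubly bonded to O2. The other is a cyclopropane with an amino group. In its three-membered carbon ring, C5 bears a methyl group and the amino nitrogen N1, while C4 is a ring methylene bonded to C5 and to the third, unlabelled ring carbon. Which atom does what? The amino group on C5 gives up H1 to the carbonyl oxygen: N1-H1 breaks and H1-O2 forms. The ring opens at C5-C4, which breaks, and C4 joins the amide carbon as C4-C3 forms. C5-N1 rises to a double bond, and C3-O2 drops to a single bond. And at the saddle point? There the reacting atoms form a ring of six atoms. What is new in the product? It is an open chain with C4-C3 as its new link; C5 now bears an imine nitrogen with one hydrogen, and C3 bears a methyl, an amino and a hydroxyl group.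

Gas phase, electronic energies, barriers from the separated molecules; the geometries come from B3LYP-D3(BJ)/def2-SVP. At B3LYP/def2-SVP this step's barrier is 51.9 kcal/mol, at B3LYP-D3(BJ)/def2-SVP 43.7 kcal/mol: a move by -8.2 kcal/mol. Over 98 steps of the class, computed alike, that change has a median of -7.1 kcal/mol; its middle eight tenths run from -8.4 kcal/mol to -5.4 kcal/mol: this step lies inside that span. The barrier at B3LYP-D3(BJ)/def2-SVP of a next step computed alike is estimated by its barrier at B3LYP/def2-SVP with the class's median added, give or take 1.7 kcal/mol: the sum lay that near in eight of ten or more of the steps counted. This step's own barriers, 51.9 kcal/mol at B3LYP/def2-SVP and 43.7 kcal/mol at B3LYP-D3(BJ)/def2-SVP, differ by 8.2 kcal/mol; with the median added the sum reads 44.8 kcal/mol and misses by 1.1 kcal/mol: within the allowance. This step belongs to the 98 steps counted.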